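Across the reaction `COc1ccc([C@@H:9](C)[c:2]2[n:1][o:3][c:8](=O)[o:6]2)cc1>>COc1ccc([C@@H:9](C)[N:1]=[C:2]=[O:6])cc1.O=[C:8]=[O:3]`, one bond forms, C9-N1, and three break, C9-C2, N1-O3 and C8-O6. The reactant holds a five-membered ring of C2, N1, O3, C8 and O6, with a carbonyl oxygen on C8. On C2 stands the carbon C9, which also bears a methyl group, a hydrogen and a para-methoxyphenyl ring. In the product, C9 stands on N1, and the atoms N1, C2 and O6 make up the chain of the isocyanate. O3 and C8 leave with the carbonyl oxygen as carbon dioxide. In the drawn products, C2-O6 and O3-C8 rise to a double bond. The step drawn here, read from left to right, is a loss of carbon dioxide from a dioxazolone to an isocyanate (the Lossen type).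

The drawn structures tell which atoms change partners, and they carry no energy. How high is the saddle point that connects the two sides? How far does that figure differ from one level to another, and what happens to the reaction energy across the same levels? Which of these levels stands closest to the real barrier is a further question, and it remains open here.

The saddle point and the minima on both sides were optimised at B3LYP-D3(BJ)/def2-SVP in the gas phase. The other two levels, M06-2X/6-311+G(d,p) and PBE0-D3(BJ)/def2-SVP, are single points on those geometries. For the energies that come next, barriers are counted from the reactant at its lowest located minimum; unless something else is named they are given in electronic energy, in the gas phase, at B3LYP-D3(BJ)/def2-SVP.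

The shifts come ahead of the barriers themselves, beginning with the first of the two single points. Set against B3LYP-D3(BJ)/def2-SVP, M06-2X/6-311+G(d,p)//B3LYP-D3(BJ)/def2-SVP raises the barrier, counted from the reactant at its lowest located minimum, by 6.3 kcal/mol, both in electronic energy in the gas phase. The second single point brings its own shift: set against B3LYP-D3(BJ)/def2-SVP, PBE0-D3(BJ)/def2-SVP//B3LYP-D3(BJ)/def2-SVP raises the barrier, counted from the reactant at its lowest located minimum, by 7.8 kcal/mol, both in electronic energy in the gas phase.

With both shifts stated, the barriers can be set down in the same sequence, headed by the level of the geometry. For this one saddle point, the barrier in electronic energy above the reactant at its lowest located minimum in the gas phase, always with the saddle point and the minima on both sides as optimised at B3LYP-D3(BJ)/def2-SVP, comes to 35.9 kcal/mol at B3LYP-D3(BJ)/def2-SVP, 42.3 kcal/mol at M06-2X/6-311+G(d,p) and 43.7 kcal/mol at PBE0-D3(BJ)/def2-SVP.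

The two ends of the step remain, taken in the same sequence of levels. The calculation returns a -39.6 kcal/mol reaction energy in electronic energy between the separate, relaxed molecules of the two sides at B3LYP-D3(BJ)/def2-SVP in the gas phase. Next comes a -40.3 kcal/mol reaction energy in electronic energy between the separate, relaxed molecules of the two sides at M06-2X/6-311+G(d,p)//B3LYP-D3(BJ)/def2-SVP in the gas phase. The third entry is a -33.7 kcal/mol reaction energy in electronic energy between the separate, relaxed molecules of the two sides at PBE0-D3(BJ)/def2-SVP//B3LYP-D3(BJ)/def2-SVP in the gas phase.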